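`c1ccc(O/[CH:5]=[CH:1]/[O:6][CH2:7][C:4]#[CH:9])cc1>>c1ccc(O[C@@H:5]([CH:9]=[C:4]=[CH2:7])[CH:1]=[O:6])cc1`

`c1ccc(/[CH:5]=[CH:1]/[O:6][CH2:7][C:4]#[CH:9])nc1>>c1ccc([C@@H:5]([CH:9]=[C:4]=[CH2:7])[CH:1]=[O:6])nc1`

One class holds both reactions shown: taken from left to right as drawn, either one is a propargyl Claisen-type [3,3]-sigmatropic rearrangement to an allene.

The phenoxy member and the 2-pyridyl member differ in one group, the one on C5: a phenoxy group, joined to C5 through its oxygen, in the phenoxy member, and a 2-pyridyl group, joined to C5 through the ring carbon beside the ring nitrogen, in the 2-pyridyl member. On the left-hand side of each reaction stands a propargyl vinyl ether: C5 is double-bonded to C1, C1 carries O6, O6 carries the methylene carbon C7, C7 is bonded to C4, and C4-C9 is a terminal triple bond. On the right-hand side stands an aldehyde that also holds an allene: C1 is the aldehyde carbon, O6 its oxygen, and C9, C4 and C7 are the three carbons of the allene, with C7 as its methylene end. C5-C9 forms and O6-C7 is lost. C1-O6 rises to a double bond, and C7-C4 rises to a double bond. C5-C1 drops to a single bond, and C4-C9 drops to a double bond. The changed group stands directly on C5, an atom whose bonds change, on both sides: on the left-hand side C5 is an alkene carbon, and on the right-hand side a saturated carbon bearing the group, a hydrogen, C1 and C9.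

The level B3LYP-D3(BJ)/def2-SVP and the gas phase are common to the four reaction energies; lower means further towards the negative; at 1.0 kcal/mol or less apart, two reaction energies are too close to call; reactants and products keep the structures optimised at B3LYP-D3(BJ)/def2-SVP, where their harmonic frequencies are computed as well; for both members the reaction energy is taken between the reactant and the product, each at its lowest located minimum, right-hand side less left-hand side; each free energy is that of ideal gases at 1 atm and 298.15 K.

For the reaction energy in electronic energy the calculation returns -25.3 kcal/mol for the phenoxy member and -18.5 kcal/mol for the 2-pyridyl member: a difference of 6.8 kcal/mol, and the phenoxy member lies lower.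

In free energy, -26.4 kcal/mol is computed as the reaction energy of the phenoxy member, -20.3 kcal/mol as that of the 2-pyridyl member; the difference comes to 6.1 kcal/mol, and the lower value belongs to the phenoxy member.

The difference, the 2-pyridyl member's reaction energy less the phenoxy member's, is what a formal exchange would cost or give: the 2-pyridyl member's reaction forwards together with the phenoxy member's backwards.

The phenoxy member's reaction energy shifts by -1.1 kcal/mol between electronic energy and free energy; the 2-pyridyl member's shifts by -1.8 kcal/mol; the difference was +6.8 kcal/mol and becomes +6.1 kcal/mol: a change of 0.7 kcal/mol.

For this class the count runs over 79 pairs, which draw on 54 reactions: this change of the kind of energy shifts a reaction energy by 1.2 kcal/mol and the difference within a pair by 0.9 kcal/mol, median sizes; in eight pairs out of ten the difference changes by at most 1.5 kcal/mol; ranking is possible in electronic energy for 69 pairs: in free energy the ranking comes out the same in 67, opposite in none, too close to call in 2; that count includes this pair.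

Given a further pair from this class, take the difference as it stands in electronic energy and use that value in free energy: eight pairs out of ten stay within 1.5 kcal/mol; of the 69 ranked pairs the ranking survives in 67; one reaction energy alone shifts by 1.2 kcal/mol in the median, more than the 0.9 kcal/mol of a difference but short of double; agreement between the two settings is counted; the accuracy of the harmonic treatment is a separate matter.

Carried over unchanged, this pair's difference would be off by 0.7 kcal/mol, within the 1.5 kcal/mol allowed; the phenoxy member stays the lower member, in electronic energy and in free energy.

How often such an estimate holds was counted on some computed cases of the class; for further cases it may hold less often.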